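The reaction as drawn is `N[N:6]([CH:7]=O)/[CH:4]=[CH:2]\O>>N/[N:6]=[CH:4]/[CH:2](O)[CH:7]=O`. On the reactant side N6 carries three groups: an amino group, a formyl group whose carbon is C7, and the alkene carbon C4. C4 is double-bonded to C2, and C2 bears a hydroxyl group. On the product side the formyl group stands on C2, beside the hydroxyl group, while N6 keeps its amino group and is double-bonded to C4.

Read from the two sides, the C7-C2 bond forms and the N6-C7 bond breaks in this step; N6-C4 rises to a double bond and C4-C2 drops to a single bond. So the formyl group passes from nitrogen to carbon. At the saddle point the reacting atoms form a ring of four atoms. The saddle point and the minima on both sides were optimised at B3LYP-D3(BJ)/def2-SVP in the gas phase, and every other level in this discussion is a single point on those geometries.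

What is open can be put as questions. How high is the barrier to this shift? What is the energy of the step as a whole? How far do these numbers differ from level to level?

The level is B3LYP-D3(BJ)/def2-SVP in the gas phase and the energies are given in electronic energy, unless something else is named; a barrier is counted from the minimum at the reactant end of the path. For the step as drawn, the calculation finds a 52.3 kcal/mol barrier in electronic energy above the minimum at the reactant end of the path at B3LYP-D3(BJ)/def2-SVP in the gas phase. The step as a whole carries a reaction energy in electronic energy between the minima at the two ends of the path at B3LYP-D3(BJ)/def2-SVP in the gas phase that comes to 5.2 kcal/mol.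

The first single-point level to take shares its basis set with the level of the optimisation. It gives a 52.2 kcal/mol barrier in electronic energy above the minimum at the reactant end of the path at B3LYP/def2-SVP//B3LYP-D3(BJ)/def2-SVP in the gas phase. For the step as a whole it yields a reaction energy in electronic energy between the minima at the two ends of the path at B3LYP/def2-SVP//B3LYP-D3(BJ)/def2-SVP in the gas phase that comes to 4.6 kcal/mol. Set against B3LYP-D3(BJ)/def2-SVP, B3LYP/def2-SVP//B3LYP-D3(BJ)/def2-SVP moves the barrier, counted from the minimum at the reactant end of the path, by 0.0 kcal/mol, which counts as about the same, both in electronic energy in the gas phase.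

Two further levels use another basis set. Next in line stands a 54.4 kcal/mol barrier in electronic energy above the minimum at the reactant end of the path at M06-2X/def2-TZVP//B3LYP-D3(BJ)/def2-SVP in the gas phase. For the step as a whole the same single point yields a reaction energy in electronic energy between the minima at the two ends of the path at M06-2X/def2-TZVP//B3LYP-D3(BJ)/def2-SVP in the gas phase that comes to 4.1 kcal/mol. Set against B3LYP-D3(BJ)/def2-SVP, M06-2X/def2-TZVP//B3LYP-D3(BJ)/def2-SVP raises the barrier, counted from the minimum at the reactant end of the path, by 2.1 kcal/mol, both in electronic energy in the gas phase.

The remaining single point gives a 53.6 kcal/mol barrier in electronic energy above the minimum at the reactant end of the path at ωB97M-V/def2-TZVP//B3LYP-D3(BJ)/def2-SVP in the gas phase. For the step as a whole it yields a reaction energy in electronic energy between the minima at the two ends of the path at ωB97M-V/def2-TZVP//B3LYP-D3(BJ)/def2-SVP in the gas phase that comes to 2.9 kcal/mol. Set against B3LYP-D3(BJ)/def2-SVP, ωB97M-V/def2-TZVP//B3LYP-D3(BJ)/def2-SVP raises the barrier, counted from the minimum at the reactant end of the path, by 1.3 kcal/mol, both in electronic energy in the gas phase.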